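I begin with the drawing: `CC(=O)[C@@H:8]1[O:9][CH:6]=[C:7]1C>>CC(=O)/[CH:8]=[C:7](\C)[CH:6]=[O:9]`. On the left stands a ring of four atoms. C8 carries the acetyl group and one hydrogen. C7 carries a methyl group. C6 carries one hydrogen, and C6 and C7 share the double bond of the ring. O9 links C6 to C8. On the right the ring is gone and I read an open chain. The acetyl group still stands on C8, the methyl group still stands on C7, and C6 now ends the chain with O9.

Now I list the changes, bond by bond. O9-C8 breaks. O9-C6 rises to a double bond. C7-C8 rises to a double bond. C6-C7 drops to a single bond. As drawn, from left to right, this step is a four-electron ring opening of a 2H-oxete.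

So one saddle point lies between these two structures. How high is it? And which number do I call the barrier, given that one saddle point has several energies? I take them one kind at a time.

I fix my reference now: barriers are counted from the reactant at its lowest located minimum; unless something else is named they are given in electronic energy, in the gas phase, at ωB97M-V/def2-TZVP//B3LYP-D3(BJ)/def2-SVP. On that footing the saddle point stands at a 31.4 kcal/mol barrier in electronic energy above the reactant at its lowest located minimum at ωB97M-V/def2-TZVP//B3LYP-D3(BJ)/def2-SVP in the gas phase.

Zero-point energy comes in next, and I write down a 29.8 kcal/mol barrier in electronic energy with zero-point energy above the reactant at its lowest located minimum at ωB97M-V/def2-TZVP//B3LYP-D3(BJ)/def2-SVP in the gas phase. Going from electronic energy to electronic energy with zero-point energy at B3LYP-D3(BJ)/def2-SVP in the gas phase lowers the barrier, counted from the reactant at its lowest located minimum, by 1.6 kcal/mol.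

Enthalpy is my next kind, and here I have a 29.8 kcal/mol barrier in enthalpy above the reactant at its lowest located minimum at ωB97M-V/def2-TZVP//B3LYP-D3(BJ)/def2-SVP in the gas phase. Going from electronic energy to enthalpy at B3LYP-D3(BJ)/def2-SVP in the gas phase lowers the barrier, counted from the reactant at its lowest located minimum, by 1.6 kcal/mol.

The free energy of activation is the free energy of the transition state minus that of the reactant, the quantity that enters the rate constant of a step in transition-state theory.

I take that kind now and note a 29.7 kcal/mol barrier in free energy (harmonic, 1 atm) above the reactant at its lowest located minimum at ωB97M-V/def2-TZVP//B3LYP-D3(BJ)/def2-SVP in the gas phase. Going from electronic energy to free energy (harmonic, 1 atm) at B3LYP-D3(BJ)/def2-SVP in the gas phase lowers the barrier, counted from the reactant at its lowest located minimum, by 1.7 kcal/mol.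

The low modes get their own treatment, and that gives a 29.7 kcal/mol barrier in free energy (low modes after Grimme, 1 atm) above the reactant at its lowest located minimum at ωB97M-V/def2-TZVP//B3LYP-D3(BJ)/def2-SVP in the gas phase. Going from electronic energy to free energy (low modes after Grimme, 1 atm) at B3LYP-D3(BJ)/def2-SVP in the gas phase lowers the barrier, counted from the reactant at its lowest located minimum, by 1.7 kcal/mol.

I change the standard state and hold a 29.7 kcal/mol barrier in free energy (harmonic, 1 M) above the reactant at its lowest located minimum at ωB97M-V/def2-TZVP//B3LYP-D3(BJ)/def2-SVP in the gas phase. The treatment of the low modes at that standard state gives a 29.7 kcal/mol barrier in free energy (low modes after Grimme, 1 M) above the reactant at its lowest located minimum at ωB97M-V/def2-TZVP//B3LYP-D3(BJ)/def2-SVP in the gas phase.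

Now I look at where the step leads.

The step has a reaction energy of -22.5 kcal/mol in electronic energy between the minima at the two ends of the path at ωB97M-V/def2-TZVP//B3LYP-D3(BJ)/def2-SVP in the gas phase.

The path shows a reaction energy of -27.5 kcal/mol in electronic energy between the minima at the two ends of the path at B3LYP-D3(BJ)/def2-SVP in the gas phase.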